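Notes for later, on this step: `C/[CH:8]=[NH+:7]\[CH2-:9].C[C:5](C)=[NH:3]>>C[C:5](C)([NH2:3])[CH2:9]/[N:7]=[CH:8]\C`.

The forecaster thought the negatively charged C9 would attack C5 while the proton on N7 would be handed over to N3. Before going on, who is who: partner A is `[CH2-:9]/[NH+:7]=[CH:8]\C`, which bears H7, N7, C8 and C9, and partner B is `C[C:5](C)=[NH:3]`, which bears N3 and C5. In partner A, C9 carries the formal negative charge and N7 the formal positive one. N7 also bears H7 and is joined to C8, which carries a methyl group. In partner B, C5 is doubly bonded to N3 and carries two methyl groups. Reading across the arrow, two bonds form, C5-C9 and N3-H7, and N7-H7 breaks. C5-N3 drops to a single bond. The product has no formal charges left, with N3 as an amino group on C5 and N7 as a neutral imine nitrogen.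

Now the rest of the forecast. The forecaster reasoned that a strongly nucleophilic C9 and an acidic proton on N7 should ease the climb. The forecaster argued that the two methyl groups at C5 should work against the attack, and that C9 should lose delocalization on turning pyramidal. It guessed a figure for the barrier from these points, counted from the complex with the partners already oriented. The forecaster expected C5-C9 to be still long at the transition state and N3-H7 to lag only slightly, with H7 still nearer to N7 than to N3. The forecaster judged the transition state central, since the proton should be appreciably on its way even though the carbon bond should be far from formed.

On to the calculation. Unless something else is named, an energy here is an electronic energy at M06-2X/def2-TZVP on geometries from B3LYP-D3(BJ)/def2-SVP in the gas phase, and a barrier is counted from the complex of the two partners. The path runs in one stage. First the height of the climb. In the calculation, the barrier in electronic energy above the complex of the two partners in the gas phase, always with the saddle point and the minima on both sides as optimised at B3LYP-D3(BJ)/def2-SVP, comes to 17.6 kcal/mol at B3LYP-D3(BJ)/def2-SVP, 19.0 kcal/mol at ωB97M-V/def2-TZVP and 17.9 kcal/mol at M06-2X/def2-TZVP. The blind forecast of 10.0 kcal/mol for the barrier in electronic energy above the complex of the two partners at M06-2X/def2-TZVP//B3LYP-D3(BJ)/def2-SVP in the gas phase came out 7.9 kcal/mol too low. The whole step comes with a reaction energy of -40.5 kcal/mol in electronic energy between the minima at the two ends of the path at M06-2X/def2-TZVP//B3LYP-D3(BJ)/def2-SVP in the gas phase.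

What does it cost to bend each partner into its saddle-point shape? The electronic distortion energy of partner B at B3LYP-D3(BJ)/def2-SVP in the gas phase, 10.1 kcal/mol, is smaller than that of partner A, 23.5 kcal/mol. And how strongly do the bent partners attract each other? Here the computed answer is an electronic interaction energy of -29.2 kcal/mol between the two distorted partners at the transition state at B3LYP-D3(BJ)/def2-SVP in the gas phase.

Next the orbitals and the electrons. Partner A has the HOMO of partner A at -4.2 eV at B3LYP-D3(BJ)/def2-SVP and the LUMO of partner A at 0.3 eV at B3LYP-D3(BJ)/def2-SVP. Partner B has the HOMO of partner B at -6.9 eV at B3LYP-D3(BJ)/def2-SVP and the LUMO of partner B at 0.2 eV at B3LYP-D3(BJ)/def2-SVP. The gap from the HOMO of partner B to the LUMO of partner A at B3LYP-D3(BJ)/def2-SVP, 7.2 eV, is larger than the gap from the HOMO of partner A to the LUMO of partner B at B3LYP-D3(BJ)/def2-SVP, 4.3 eV. Before any charge goes into these notes: bond orders are Wiberg bond orders in the IAO basis and charges are IAO charges, at B3LYP-D3(BJ)/def2-SVP. Across the saddle point, partner A has given up 0.14 e of charge at the transition state, and partner B has taken up 0.14 e of charge at the transition state.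

Now the geometry of the saddle point, bond by bond. The optimised structure has C5-C9 measuring 2.20 Å at the transition state. The forecast of 2.20 Å for C5-C9 came out exactly right, which counts as a hit. The bond from H7 to the incoming nitrogen comes next, with N3-H7 measuring 1.43 Å. The forecast of 1.40 Å for N3-H7 came out 0.03 Å too short, which counts as a hit. For the breaking bond, the path has N7-H7 measuring 1.04 Å at the reactant end of the path and N7-H7 measuring 1.19 Å at the transition state. For scale, the path closes with C5-C9 measuring 1.55 Å at the product end of the path and N3-H7 measuring 1.02 Å.

Then the bond orders, which say how far each change has come. The saddle point has a C5-C9 bond order of 0.37 at the transition state, an N3-H7 bond order of 0.35 and an N7-H7 bond order of 0.54. The three heavy-atom bonds of the old skeleton stand at a C9-N7 bond order of 1.20, a C5-N3 bond order of 1.46 and a C8-N7 bond order of 1.66. Along the path N7-H7 and N3-H7 change together, and at the transition state, N7-H7 and N3-H7 are about equally far along. As fractions of the whole way, C5-C9 has covered 39% of the way to its product bond order at the transition state. N3-H7 has covered 29% of the way to its product bond order, and N7-H7 has covered 30% of the way to its product bond order. The three forming and breaking bonds have made 33% of their change in bond order on average. The blind forecast that the transition state would be central does not hold: the saddle point is early.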